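In `COC(=O)[N:4]=[N+:2]=[N-:5].COC(=O)C[C:1](C)=[CH2:9]>>COC(=O)C[C@@:1]1(C)[N:5]=[N:2][N:4](C(=O)OC)[CH2:9]1`, the azide on the left carries a methoxycarbonyl group on N4, the nitrogen at one end of its chain of three. N5 at the other end bears no substituent, and N2 is the central atom. In the alkene on the right, C9 is a bare methylene end, while C1 carries a methyl group and a methylene joined to a methyl ester. Two bonds form: N4-C9 and N5-C1. The nitrogen with the methoxycarbonyl group bonds to the unsubstituted carbon, and the terminal nitrogen bonds to the carbon with two substituents. C9-C1 drops to a single bond, and N4-N2 drops to a single bond as well. The drawn product is a five-membered ring of C1, N5, N2, N4 and C9.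

The step drawn here, read from left to right, is a 1,3-dipolar cycloaddition of an azide to an alkene.

The saddle point of this step, where the reacting atoms form a ring of five atoms, and the minima on both sides were optimised at B3LYP-D3(BJ)/def2-SVP. The other two levels, ωB97X-D/6-311+G(d,p) and ωB97X-D/def2-TZVP, are single points on those geometries. For this one saddle point, three questions stay open. How high is the barrier at each level? What reaction energy does each level give? And how far does each single-point barrier stand from the one at the level of the geometry?

Unless something else is named, barriers are counted from the separated molecules and given in electronic energy, in the gas phase, at B3LYP-D3(BJ)/def2-SVP. For the step as optimised, the calculation arrives at a barrier of 14.1 kcal/mol above the separated molecules, in electronic energy at B3LYP-D3(BJ)/def2-SVP in the gas phase. A single point on those structures gives a barrier of 20.2 kcal/mol above the separated molecules, in electronic energy at ωB97X-D/6-311+G(d,p)//B3LYP-D3(BJ)/def2-SVP in the gas phase. The second single point gives a barrier of 23.3 kcal/mol above the separated molecules, in electronic energy at ωB97X-D/def2-TZVP//B3LYP-D3(BJ)/def2-SVP in the gas phase.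

Now the two sides of the step, the azide and the alkene against the ring. The optimised minima yield a reaction energy that comes to -31.5 kcal/mol between the separate, relaxed molecules of the two sides, in electronic energy at B3LYP-D3(BJ)/def2-SVP in the gas phase. The first single point yields a reaction energy that comes to -34.6 kcal/mol between the separate, relaxed molecules of the two sides, in electronic energy at ωB97X-D/6-311+G(d,p)//B3LYP-D3(BJ)/def2-SVP in the gas phase. The second single point yields a reaction energy that comes to -31.0 kcal/mol between the separate, relaxed molecules of the two sides, in electronic energy at ωB97X-D/def2-TZVP//B3LYP-D3(BJ)/def2-SVP in the gas phase.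

That leaves the distance of each single-point barrier from the reference. Taking the levels in the same order, with B3LYP-D3(BJ)/def2-SVP as the reference, ωB97X-D/6-311+G(d,p)//B3LYP-D3(BJ)/def2-SVP gives a barrier, counted from the separated molecules, that is 6.1 kcal/mol higher, in electronic energy in the gas phase. For the second single point, with B3LYP-D3(BJ)/def2-SVP as the reference, ωB97X-D/def2-TZVP//B3LYP-D3(BJ)/def2-SVP gives a barrier, counted from the separated molecules, that is 9.2 kcal/mol higher, in electronic energy in the gas phase.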